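For the step `FC(F)[C:7]#[N+:3][S-:9].CC[C:6]#[C:1]C(=O)OC>>CC[c:6]1[c:7](C(F)F)[n:3][s:9][c:1]1C(=O)OC`, how high is the barrier, how long are the forming bonds at the transition state, and where on the path does that transition state lie?

A forecaster answered blind: it could see the structures, the bonds that change, the level and the medium, and it could see no number of the calculation. As drawn, from left to right, this step is a 1,3-dipolar cycloaddition of a nitrile sulfide to an alkyne. Partner A is `FC(F)[C:7]#[N+:3][S-:9]`, which bears N3, C7 and S9, and partner B is `CC[C:6]#[C:1]C(=O)OC`, which bears C1 and C6. In partner A, C7 is joined to N3 by a triple bond and carries the difluoromethyl group, N3 bears a formal positive charge, and S9 on N3 bears a formal negative charge. In partner B, C6 and C1 are joined by a triple bond, C6 carries the ethyl group and C1 carries the ester group. The bonds C7-C6 and S9-C1 form, and no bond breaks. The product `CC[c:6]1[c:7](C(F)F)[n:3][s:9][c:1]1C(=O)OC` holds a five-membered ring. In that ring N3 stands between C7 and S9, and C1 stands between S9 and C6.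

From these structures the forecaster reasoned that closing the ring would make the step strongly downhill. It concluded that the transition state would lie toward the reactant side and be early. The forecaster thought that the difluoromethyl group would leave partner A relatively electron-poor. The ester group should leave partner B electron-poor as well, and the forecaster inferred that the interaction would be weakly polarized. It expected the barrier counted from the complex of the two partners to include an entropic penalty on top of the electronic barrier. The forecaster reasoned that the large and soft sulfur end would bond to C1 over a long distance. It expected C7-C6 to be the tighter bond and S9-C1 to be clearly the longer one. It expected both distances to stay far from their final values.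

Now the calculation. What follows is free energy (harmonic, 1 atm) at ωB97M-V/def2-TZVP on geometries from B3LYP-D3(BJ)/def2-SVP in the gas phase wherever nothing else is named, with each barrier counted from the complex of the two partners. The way to the transition state starts with the cost of reshaping both molecules: the electronic distortion energy of partner A at B3LYP-D3(BJ)/def2-SVP in the gas phase, 9.3 kcal/mol, is larger than that of partner B, 8.0 kcal/mol. Against that cost stands an electronic interaction energy of -14.9 kcal/mol between the two distorted partners at the transition state at B3LYP-D3(BJ)/def2-SVP in the gas phase. The 9.3 kcal/mol of electronic energy to distort partner A, the 8.0 kcal/mol of electronic energy to distort partner B and the electronic interaction energy of -14.9 kcal/mol between them add up to the barrier of 2.4 kcal/mol in electronic energy above the separated molecules at B3LYP-D3(BJ)/def2-SVP in the gas phase. The height asked for in the question comes out as a barrier of 15.9 kcal/mol in free energy (harmonic, 1 atm) above the complex of the two partners at ωB97M-V/def2-TZVP//B3LYP-D3(BJ)/def2-SVP in the gas phase. The blind forecast of 18.0 kcal/mol for the barrier in free energy (harmonic, 1 atm) above the complex of the two partners at ωB97M-V/def2-TZVP//B3LYP-D3(BJ)/def2-SVP in the gas phase lies 2.1 kcal/mol over the calculated value.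

On the course of the bonds, along the path the bonds change in one stage. The new ring ends with C7-C6 measuring 1.44 Å at the product end of the path, and the saddle point of the calculation has C7-C6 measuring 2.49 Å at the transition state. The forecast of 2.25 Å for C7-C6 is 0.24 Å shorter than the calculated value. In the same way the ring's other new bond has S9-C1 measuring 1.74 Å at the product end of the path, and the saddle point has S9-C1 measuring 2.71 Å at the transition state. The forecast of 2.55 Å for S9-C1 is 0.16 Å shorter than the calculated value.

The charges are IAO charges and the bond orders are of Wiberg's kind, in the IAO basis, at B3LYP-D3(BJ)/def2-SVP. At the transition state the calculation assigns a bond order of 0.16 for C7-C6 at the transition state and a bond order of 0.18 for S9-C1. The two bonds that belonged to the partners stand at a bond order of 2.19 for C7-N3 and a bond order of 2.55 for C6-C1. C7-C6 has covered 13% of the way to its product bond order, and S9-C1 has covered 15% of the way to its product bond order. At the transition state, S9-C1 and C7-C6 are about equally far along. On average the two forming bonds stand at 14% of their change in bond order at the transition state. On the position of the saddle point, the blind forecast that the transition state would be early holds: this is an early transition state.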